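Start at the reactant end of the path, before any bond has started to change. The step, with labels on the reacting atoms, runs `Fc1ccccc1[C:9]1=[CH:7][C@H:4]2O[C@@H:8]1[CH:5]=[CH:1]2>>Fc1ccccc1[C:9]#[CH:7].o1[cH:4][cH:1][cH:5][cH:8]1`. As drawn, from left to right, this step is a retro-Diels-Alder loss of an alkyne from a 7-oxanorbornadiene to a furan.

Notes to self on the reactant. It is a bicycle with two bridgehead carbons, C4 and C8, each carrying one hydrogen. Three bridges join them: a single oxygen atom, the C1-C5 double bond and the C9-C7 double bond. Read the connections off one by one: C4 is bonded to the oxygen, to C1 and to C7, and C8 is bonded to the oxygen, to C5 and to C9. Going round the carbons, C4, C7, C9, C8, C5 and C1 close a carbon ring, and the oxygen spans it from C4 to C8.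

Now the groups. C1 and C5 each carry one hydrogen. C7 carries one hydrogen as well. C9 carries the aryl group, a benzene ring with fluorine ortho to the point of attachment. So the fluorine sits on that benzene ring and on no reacting atom. C9 is bonded directly to the bridgehead C8, and C7, the carbon with the hydrogen, is bonded to the bridgehead C4. The oxygen is the neighbour of both bridgeheads.

Now the bonds. Two bonds break, C4-C7 and C8-C9, and no bond forms between atoms that were apart. One molecule goes in and two come out, all neutral as drawn. Cutting those two bonds frees the C9 and C7 pair. C9-C7 rises to a triple bond, and the result is a terminal alkyne with the aryl group on C9 and the hydrogen on C7.

What stays behind is C4, C1, C5, C8 and the oxygen. The furan ring has five atoms: four carbons and the oxygen. Written with alternating double bonds, C4-C1 rises to a double bond, C5-C8 rises to a double bond, and C1-C5 drops to a single bond. The oxygen keeps both of its carbon bonds and changes from bridge to ring member. C4 and C8 keep their hydrogens and end up as the furan carbons next to the oxygen.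

The bonds to follow along the path are the two that break, C4-C7 and C8-C9.

How far a bond has come means the share that it has made of its change in Wiberg bond order between the path's two ends; energies are electronic, at B3LYP-D3(BJ)/def2-SVP, in the gas phase, counted from the minimum at the reactant end of the path. 35.3 kcal/mol up to the saddle point, +7.6 kcal/mol from end to end of the path. The saddle point has C4-C7 at 1.97 Å (bond order 0.49) and C8-C9 at 2.35 Å (bond order 0.29). 59%: so far, on the mean, the two breaking bonds have come at the saddle point; over 90 steps of the class, computed alike, the median is 60%, and the middle eight tenths run from 59% to 62%: this step lies at the lower edge of that span, within a point of its end. Of these steps the half with a reaction energy of +11.2 kcal/mol or under has its saddle points at a median of 60%, the other half at 61%: within a point of each other: in this class the two halves do not part; this step is of the less uphill half. From class to class: of the 87 classes computed alike, the third whose median reaction energies are the most downhill (-107.9 kcal/mol to -31.5 kcal/mol) has its classes' saddle points at a median of 27%, the middle third 39%, the third at the uphill end (-9.5 kcal/mol to +39.7 kcal/mol) 51%; this step's class, at +11.2 kcal/mol, is of the last third; for related steps textbooks know this direction, the more downhill the earlier the saddle point, as the Hammond postulate. Eight of ten or more of the steps of this step's class keep within 2 points of its median; allow for as much on a next step of the class.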